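The answer starts at the metal, whose surroundings are read from this step, in which the ketone is an acetylthiophene bearing a fluorophenyl group on the ring: `C[C:4](c1cc(-c2ccc(F)cc2)cs1)=[O:5].[RuH2:3]<-1<-2(<-[C-]#[O+])<-[P](C(C)C)(C(C)C)CC[NH:6]1CC[P]2(C(C)C)C(C)C>>C[C@H:4](c1cc(-c2ccc(F)cc2)cs1)[O-:5].[RuH+:3]<-1<-2(<-[C-]#[O+])<-[NH:6](CC[P]1(C(C)C)C(C)C)CC[P]2(C(C)C)C(C)C`. In the starting complex Ru3 carries carbon monoxide and an amine pincer with two diisopropylphosphino arms. Ru3 also carries H3 as a hydride. N6 is the amine nitrogen of the pincer and bears H6, and its two ethylene arms end in the phosphorus donors, each arm forming a five-membered ring with Ru3. Behind the energies and coordinates stands a neural network potential named OrbMol v2. At the start the two drawn molecules form one complex. The ketone carbon C4 carries a methyl group and the thiophene ring, and O5 is its oxygen. The step is a hydride transfer from ruthenium to a carbonyl carbon, which gives an ion pair. In the drawing C4-H3 forms, and Ru3-H3 breaks. At the end C4 holds the former H3, O5, the methyl group and the thiophene ring, O5 carries a negative charge and Ru3 a positive one.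

Two matters stay open in the drawing. Does H3 part from Ru3 entirely once it reaches C4? Though it is not drawn, at the end H3 is still held by Ru3 as well. Does H6 travel as well? H6 stays on N6, and at the end it holds O5 in an ion pair, and its own move was not followed. This is one step of the cycle, from a complex treated as formed.

What shape do the three points take? No bond lengths are given for the start and the end, as too few were checked. Is H3 shared between the metal and the carbon at the saddle point? C4-H3 reads 1.60 Å at the saddle point, and Ru3-H3 is 1.77 Å at the transition state. Does H3 cross on a straight line? The angle Ru3-H3-C4 is 143° at the saddle point. Is the carbonyl group still intact, and has O5 already met H6? At the saddle point O5-C4 stands at 1.26 Å, and O5···H6 comes to 1.89 Å at the saddle point. How does that contact lie? The angle N6-H6-O5 measures 155° in the transition state. Does the pincer stay in place while this happens? Ru3-N6 reads 2.19 Å in the transition state, and at the saddle point N6-H6 measures 1.03 Å.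

How tall is the barrier? OrbMol v2 imitates ωB97M-V/def2-TZVPD, and a small network taught at that level on similar steps corrected its electronic energies. Zero-point energy is not part of the electronic energies, and a hydrogen moves in this step. The measure is gas-phase electronic energy, from the first minimum. This step has a barrier that comes to 8.3 kcal/mol. Just one starting conformer and arrangement of the partners was followed. Does the ion pair lie above the starting complex? Counted from the start, the final form is 4.6 kcal/mol higher.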